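`CC[C@]1(C)C[C@@H:9]2[CH:1]=[N:8][C@@:7]1(C(=O)OC)[N:5]=[N:4]2`

Reading the drawing for what sits on the reacting atoms: the ester group on C7, one hydrogen each on C9 and C1, and ring bonds alone on N4, N5 and N8, all in `CC[C@]1(C)C[C@@H:9]2[CH:1]=[N:8][C@@:7]1(C(=O)OC)[N:5]=[N:4]2>>CC[C@]1(C)C[CH:9]=[CH:1][N:8]=[C:7]1C(=O)OC.[N:4]#[N:5]`. As drawn, from left to right, this step is a retro-Diels-Alder loss of dinitrogen from the bicyclic adduct of an azine and an alkene.

The reactant is a bicycle with C7 and C9 as its two bridgeheads. Three bridges of two atoms each join them. One is N5 and N4, held by a double bond. One is N8 and C1, also held by a double bond. The third is saturated: a quaternary carbon bonded to C7 and a methylene bonded to C9. The quaternary carbon bears a methyl group and an ethyl group, and none of its bonds are on the list of changes. Each pair of bridges makes a six-membered ring, and the ring of C7, N8, C1, C9, N4 and N5 holds both double bonds. C7 has four neighbours other than hydrogen: N5, N8, the ester carbon and the quaternary carbon. C9 has N4, C1, the methylene and its hydrogen.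

Two bonds break, C7-N5 and N4-C9, and the step makes no bond between atoms that were apart. N5-N4 rises to a triple bond, and this pair leaves as dinitrogen, `N#N`. C7-N8 rises to a double bond, C9-C1 rises to a double bond, and C1-N8 drops to a single bond. What remains is `CC[C@]1(C)C[CH:9]=[CH:1][N:8]=[C:7]1C(=O)OC`, a single six-membered ring containing N8, with the ester group on the doubly bonded C7 and a hydrogen on the doubly bonded C9.

In this class one molecule passes through the saddle point; level, geometries and harmonic frequencies: B3LYP-D3(BJ)/def2-SVP; an ideal gas, 298.15 K, 1 atm; barriers count from the reactant at its lowest located minimum. Added here are the changes in zero-point energy and thermal enthalpy and the entropy term, which is minus the temperature times the change in entropy. A correction of -1.8 kcal/mol leads from 5.4 kcal/mol in electronic energy to 3.6 kcal/mol in free energy. By itself the entropy term is -0.3 kcal/mol: on one molecule's way to the saddle point, translation and nearly all rotation stay as they were. 214 reactions of the class are counted: their median correction is -2.2 kcal/mol, and four of five run from -2.4 kcal/mol to -1.9 kcal/mol; here it lies over that range. A margin of 0.3 kcal/mol around the electronic barrier less 2.2 kcal/mol took in at least four in five of these reactions: keep it for a further reaction. What the median correction gives here, 3.2 kcal/mol, misses the computed 3.6 kcal/mol by 0.4 kcal/mol: outside the margin.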